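Start with the drawing, and look at which groups sit on the reacting atoms in `N/[C:1](=[N:5]\O)[O:9][CH:2]=O>>N[C:1]([N:5](O)[CH:2]=O)=[O:9]`. A class here gathers steps in which the same bonds change; in this step a carbon-nitrogen bond forms, a carbon-oxygen bond breaks, a carbon-oxygen single bond becomes a double bond and a carbon-nitrogen double bond becomes a single bond; its fellow members are steps that start from one molecule, from two public data sets, recomputed here. Membership goes by the changing bonds and by which of them share an atom, not by what else the molecule bears; the largest member has 9 non-hydrogen atoms.

What do you have on the left? You have one open-chain molecule built around C1. This carbon carries an amino group, a double bond to N5 and a single bond to O9. N5 bears a hydroxyl group, and that oxygen and C1 are its only two neighbours. O9 links C1 to C2. And what is C2? It is a formyl carbon, with one hydrogen and a doubly bonded oxygen of its own.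

Now trace the chain from C2: you pass O9 and C1 and reach N5, three bonds along. Which atoms react? There are four of them: C1, N5, C2 and O9. Which bonds change? C2-N5 forms and C2-O9 breaks. Within the same four atoms, C1-O9 rises to a double bond and C1-N5 drops to a single bond. At the saddle point these reacting atoms form a ring of four atoms.

And what is new in the product? N5 now bears the formyl group beside its hydroxyl group and C1, while O9 is a carbonyl oxygen on C1, bonded to no other atom.

In this class one molecule passes through the saddle point; its barriers here are measured from the minimum at the reactant end of the path, at B3LYP-D3(BJ)/def2-SVP, on that level's own geometries and harmonic frequencies, the gas ideal at 1 atm, 298.15 K. A free energy of activation holds more than the electronic barrier: the changes in zero-point energy and thermal enthalpy, and the entropy change times minus the temperature. This step's barrier: 22.8 kcal/mol in electronic energy, 22.9 kcal/mol in free energy; the correction is +0.1 kcal/mol. By itself the entropy term is +1.3 kcal/mol: on one molecule's way to the saddle point, translation and nearly all rotation stay as they were. 46 steps counted for the class: a median correction of -1.9 kcal/mol, four in five between -3.6 kcal/mol and -0.4 kcal/mol; this step's correction lies over that range. An estimate for a further step of the class: its electronic barrier with 1.9 kcal/mol taken off, give or take 1.7 kcal/mol; at least four counted steps in five bear that out. Here: 22.8 kcal/mol less 1.9 kcal/mol leaves 20.9 kcal/mol, against 22.9 kcal/mol computed: 2.0 kcal/mol apart, outside the margin.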